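I start with the drawing: `C1CC(/[CH:7]=[CH:5]/[CH2:9][SiH3:3])C1>>C1CC([C@@H:7]([SiH3:3])[CH:5]=[CH2:9])C1`. C9 carries the silyl group, with Si3 as its silicon. C5 is the middle carbon of the chain. C7 carries the cyclobutyl ring. Reading across the arrow, I see Si3 move from C9 to C7. Si3-C7 forms. Si3-C9 breaks. C9-C5 rises to a double bond. C5-C7 drops to a single bond.

Now the partner: `FC(F)(F)c1ccc(/[CH:7]=[CH:5]/[CH2:9][SiH3:3])cc1`. I trace the chain and find it unchanged: the silyl group on the methylene end, then the double bond. The difference stands at the other end of that double bond. Where the cyclobutyl ring was, C7 now bears a 4-(trifluoromethyl)phenyl group. So the one change sits directly on an atom that gains a bond.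

That leaves me four questions. What happens to the barrier? What happens at Si3-C7, the bond that reaches the changed carbon? What happens at Si3-C9, at the other end of the chain? And how does charge sit on the reacting atoms?

The barrier comes first. Here the level is ωB97M-V/def2-TZVP//B3LYP-D3(BJ)/def2-SVP in the gas phase, energies are told in electronic energy and a barrier is measured from the reactant at its lowest located minimum, save where something else is named. In the calculation, from the 4-(trifluoromethyl)phenyl member to the cyclobutyl member the barrier in electronic energy above the reactant at its lowest located minimum at ωB97M-V/def2-TZVP//B3LYP-D3(BJ)/def2-SVP in the gas phase goes up by 1.9 kcal/mol, from 46.8 kcal/mol to 48.7 kcal/mol.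

Now I look inside each transition state. The charges are IAO charges and the bond orders are of Wiberg's kind, in the IAO basis, at B3LYP-D3(BJ)/def2-SVP. The group stands on C7. I take Si3-C7 now. The computed structures have Si3-C7 measuring 2.32 Å at the transition state of the cyclobutyl member, and beside it Si3-C7 measuring 2.35 Å at the transition state of the 4-(trifluoromethyl)phenyl member.

Then I go to the breaking bond at the other end of the chain. Si3-C9 at the transition state of the cyclobutyl member, 2.33 Å, is shorter than that bond at the transition state of the 4-(trifluoromethyl)phenyl member, 2.43 Å.

How far has each bond come inside its own member? I read the cyclobutyl member, then the other. At the transition state of the cyclobutyl member, Si3-C7 is less advanced than Si3-C9. At the transition state of the 4-(trifluoromethyl)phenyl member, Si3-C9 is further along than Si3-C7.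

And where on the path do the two saddle points stand? The transition state is central in both members.

Where does the step end? Both products carry Si3 on C7 and a terminal double bond between C5 and C9. In the computed energies, the reaction energy in electronic energy between the reactant and the product, each at its lowest located minimum at ωB97M-V/def2-TZVP//B3LYP-D3(BJ)/def2-SVP in the gas phase for the cyclobutyl member, 2.5 kcal/mol, is lower than that for the 4-(trifluoromethyl)phenyl member, 4.5 kcal/mol.

Back to the saddle points for the charges. The two members are about the same in the charge on Si3 and the charge on C7, all at the transition state. I turn to C9, the carbon that Si3 leaves. The charge on C9 at the transition state of the 4-(trifluoromethyl)phenyl member, -0.40 e, is more positive than that at the transition state of the cyclobutyl member, -0.45 e.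

Does the charge on C9 go along with the barrier here?

In this pair the lower barrier in electronic energy above the reactant at its lowest located minimum at ωB97M-V/def2-TZVP//B3LYP-D3(BJ)/def2-SVP in the gas phase goes with the less negative charge on C9 at the transition state.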